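The forecaster's first thought on seeing `N[O:6][C:2](=O)[O:8][CH2:1]O` would be the small ring. The forecaster reasoned that C1, O8, C2 and O6 must close into a four-membered arrangement, and it reasoned that such a tight ring should be costly. The forecaster argued that the forming and breaking bonds could not line up well with the lobes involved. It also thought that the carbonyl unit at C2 would have to begin straightening toward the shape of carbon dioxide while still bound.

Let us put the drawing on the board before we go on. The whole step is `N[O:6][C:2](=O)[O:8][CH2:1]O>>N[O:6][CH2:1]O.O=[C:2]=[O:8]`. Between reactant and products C1-O6 forms, C1-O8 breaks and C2-O6 breaks. The products are `NOCO` and `O=C=O`.

Against the cost of the ring, the forecaster expected some relief from the substituents. The forecaster reasoned that the hydroxyl oxygen on C1 would steady a positive charge growing on that carbon. From that it expected C1-O8 to be stretched a good deal at the saddle point. The forecaster thought that O6 should be a good nucleophile toward such a carbon, so it expected C2-O6 to be only partly stretched. Weighing ring cost against these helps, the forecaster guessed a barrier somewhat eased from what the ring alone would demand. For the overall placement, the forecaster expected a central transition state.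

Now what does the saddle point look like? The calculation gives lengths of 2.31 Å for C1-O6 and 2.25 Å for C1-O8 and 1.51 Å for C2-O6 at the transition state. For the language we use next, by bond order is meant the Wiberg bond order in the IAO basis, by charge the IAO charge, at B3LYP-D3(BJ)/def2-SVP on the data set's geometries. Around the ring the calculation gives a bond order of 0.17 for C1-O6 at the transition state, a bond order of 0.26 for C1-O8 and a bond order of 0.75 for C2-O6. The fourth side of the ring shows a bond order of 1.37 for C2-O8. On how far each breaking bond has come: C1-O8 has made 72% of its change in bond order, and C2-O6 has made 27% of its change in bond order. For the new bond, C1-O6 has made 17% of its change in bond order. Over the set, the three forming and breaking bonds have made 39% of their change in bond order on average. The calculation also gives a synchronicity of 0.58 at the transition state. For the charges the calculation finds C1 with a charge of 0.15 e at the transition state and O8 with a charge of -0.56 e.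

How high is all this? A word on convention: what follows is electronic energy at B3LYP-D3/TZVP in the gas phase wherever nothing else is named, with each barrier counted from the reactant as the data set optimised it on its own. The energies are the RGD1 data set's own, at B3LYP-D3/TZVP; the set assigned the saddle point to this reaction with a trained classifier and reports no path followed from it at a DFT level; bond orders and charges are ours, at B3LYP-D3(BJ)/def2-SVP on the data set's geometries. For the forward step the calculation gives a 50.5 kcal/mol barrier in electronic energy at B3LYP-D3/TZVP in the gas phase (above the reactant as the data set optimised it on its own). For the balance of the two sides it gives a reaction energy of -7.8 kcal/mol in electronic energy at B3LYP-D3/TZVP in the gas phase (between the molecules of the two sides, each as the data set optimised it on its own). For the way back it gives a reverse barrier of 58.3 kcal/mol in electronic energy at B3LYP-D3/TZVP in the gas phase (above the separate products, each as the data set optimised it on its own).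

Now we go through the items one at a time. On the height: the blind forecast of 38.0 kcal/mol for the barrier in electronic energy at B3LYP-D3/TZVP in the gas phase (above the reactant as the data set optimised it on its own) came out 12.5 kcal/mol too low. On the bond from the methylene carbon to the departing oxygen: the blind forecast of 2.05 Å for C1-O8 at the transition state came out 0.20 Å too short. On the bond from the carbonate carbon to the aminooxy oxygen: the forecast of 1.75 Å for C2-O6 came out 0.24 Å too long. On the placement: the blind forecast that the transition state would be central does not hold: this is an early transition state.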